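`CC(C)[C@@:3](C)([CH3:4])[O:8][CH:7]=[O:5]>>CC(C)[C:3](C)=[CH2:4].[O:8]=[CH:7][OH:5]`

`C[C@:3](C(F)(F)F)([CH3:4])[O:8][CH:7]=[O:5]>>C[C:3](C(F)(F)F)=[CH2:4].[O:8]=[CH:7][OH:5]`

Read from left to right, both reactions drawn here are of one class: each is an ester pyrolysis (syn elimination of an acid from a carboxylic or carbonic ester).

The two structures differ at one place: the group on C3 is an isopropyl group in the isopropyl member and a trifluoromethyl group in the trifluoromethyl member. Each reactant is a formate ester of a tertiary alcohol. C3 carries O8, which joins it to the formyl carbon C7, and two methyl groups besides the varied group; one of those methyl groups is C4, and H4 is one of its hydrogens. C7 bears a double bond to O5. In both members the H4-O5 bond forms, and H4-C4 and C3-O8 break. C4-C3 rises to a double bond, O8-C7 rises to a double bond, and C7-O5 drops to a single bond. The atoms C3, C4, H4, O5, C7 and O8 form a ring of six atoms at the transition state. The varied group stands directly on C3, an atom that loses its bond to O8; the group itself lies outside that ring, and none of its own bonds is drawn to change. The products are formic acid, with the former H4 on O5, and an alkene whose doubly bonded C3 keeps the varied group and a methyl group, with C4 as a methylene end.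

Both levels use one set of geometries, optimised at B3LYP-D3(BJ)/def2-SVP; both members' barriers are counted from the reactant at its lowest located minimum; the barriers are given in electronic energy, in the gas phase; at 1.0 kcal/mol or less a gap counts as too close to call.

At B3LYP-D3(BJ)/def2-SVP the barrier is 38.7 kcal/mol for the isopropyl member and 45.7 kcal/mol for the trifluoromethyl member, a gap of 7.0 kcal/mol with the isopropyl member as the lower.

At B3LYP-D3(BJ)/def2-TZVP the calculation gives 37.0 kcal/mol for the isopropyl member and 45.1 kcal/mol for the trifluoromethyl member; the gap is 8.1 kcal/mol, and the lower barrier is the isopropyl member's.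

Between B3LYP-D3(BJ)/def2-SVP and B3LYP-D3(BJ)/def2-TZVP the two barriers move by -1.7 kcal/mol (the isopropyl member) and -0.6 kcal/mol (the trifluoromethyl member); the gap, the trifluoromethyl member's barrier less the isopropyl member's, goes from +7.0 kcal/mol to +8.1 kcal/mol: a move of 1.1 kcal/mol.

Taking the counted pairs of the class together, 157 pairs of 169 reactions, a barrier's move has a median size of 1.2 kcal/mol, a gap's move one of 0.5 kcal/mol, and eight of ten gaps move by no more than 1.2 kcal/mol; among the 105 pairs with a called gap at B3LYP-D3(BJ)/def2-SVP the order is the same at B3LYP-D3(BJ)/def2-TZVP for 94, the other way round for none and too close to call for 11; this pair is among those counted.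

When a further pair of the class is taken up, the gap at B3LYP-D3(BJ)/def2-TZVP is estimated as the gap at B3LYP-D3(BJ)/def2-SVP, plus or minus 1.2 kcal/mol in eight cases of ten; a single barrier is another matter: its median move, 1.2 kcal/mol, is at least twice the gap's, 0.5 kcal/mol; these numbers are on the change of level alone, not on how true either level is.

The gap of this pair moves by 1.1 kcal/mol, which lies within the 1.2 kcal/mol that covers eight cases of ten; the pair's order holds: the isopropyl member has the lower barrier at B3LYP-D3(BJ)/def2-SVP and at B3LYP-D3(BJ)/def2-TZVP.

How often such an estimate holds was counted on some computed cases of the class; for further cases it may hold less often.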